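`C/[C:4]([O:5][CH:9]=O)=[C:6](/C)N`

A: Start with the ring of atoms in which the bonds change: C4, O5, C9 and C6, four reacting atoms closed into a ring at the saddle point. The reactant is `C/[C:4]([O:5][CH:9]=O)=[C:6](/C)N`.
B: Read the connections for me.
A: O5 sits on C4 and carries the formyl carbon C9. C4 is double-bonded to C6, and C6 bears the amino group and a methyl group.
B: And the product?
A: `C[C:4](=[O:5])[C:6](C)(N)[CH:9]=O`. The formyl group has moved from oxygen to carbon. C6-C9 forms and C9-O5 breaks. C4-O5 rises to a double bond, and C4-C6 drops to a single bond.
B: So an ester oxygen becomes a ketone oxygen, and C6 ends with four substituents. How high is the saddle point for that shift?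
A: The convention comes before any number: the level is B3LYP-D3(BJ)/def2-SVP in the gas phase and the energies are given in electronic energy, unless something else is named; a barrier is counted from the minimum at the reactant end of the path.
B: Good. Then the geometry's own level.
A: The search for the saddle point ends with a 43.8 kcal/mol barrier in electronic energy above the minimum at the reactant end of the path at B3LYP-D3(BJ)/def2-SVP in the gas phase.
B: And across the whole step, from one minimum to the other?
A: The calculation finds a reaction energy in electronic energy between the minima at the two ends of the path at B3LYP-D3(BJ)/def2-SVP in the gas phase that comes to 0.6 kcal/mol.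
B: What remains when the dispersion term is taken off, with everything else kept?
A: A single point on those structures yields a 44.6 kcal/mol barrier in electronic energy above the minimum at the reactant end of the path at B3LYP/def2-SVP//B3LYP-D3(BJ)/def2-SVP in the gas phase.
B: What is the size of that term's effect?
A: Here at B3LYP-D3(BJ)/def2-SVP, in electronic energy, the D3(BJ) dispersion term moves the barrier, counted from the minimum at the reactant end of the path, by 0.8 kcal/mol, which counts as about the same.
B: And the reaction energy there?
A: It appears as a reaction energy in electronic energy between the minima at the two ends of the path at B3LYP/def2-SVP//B3LYP-D3(BJ)/def2-SVP in the gas phase that comes to 2.0 kcal/mol.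
B: Now the third level, which differs in both name parts. What does it say about the barrier?
A: The result is a 45.2 kcal/mol barrier in electronic energy above the minimum at the reactant end of the path at ωB97M-V/def2-TZVP//B3LYP-D3(BJ)/def2-SVP in the gas phase.
B: Against the geometry's own level, which way and by how much?
A: As computed, in electronic energy in the gas phase, the change from B3LYP-D3(BJ)/def2-SVP to ωB97M-V/def2-TZVP//B3LYP-D3(BJ)/def2-SVP raises the barrier, counted from the minimum at the reactant end of the path, by 1.4 kcal/mol.
B: Last question: the reaction energy at this level?
A: The two minima are separated by a reaction energy in electronic energy between the minima at the two ends of the path at ωB97M-V/def2-TZVP//B3LYP-D3(BJ)/def2-SVP in the gas phase that comes to -1.4 kcal/mol.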